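`COC(=O)C[N+:1]([BH3-:4])=[C:5](C)C`

The bonds H4-C5 and B4-H4 are the two to look for in the reaction as drawn, `COC(=O)C[N+:1]([BH3-:4])=[C:5](C)C>>COC(=O)C[N:1]([BH2:4])[CH:5](C)C`. The step drawn here, read from left to right, is a hydride shift from boron to carbon in the Lewis adduct of a borane and an imine. The step starts from the Lewis adduct of the borane and the imine, and the B-N bond stays; the saddle point and the path are computed here for that adduct alone, in the gas phase. The molecule on the left is an adduct with two formal charges that cancel: N1 bears the positive charge and B4 the negative one. B4 carries three hydrogens, H4 among them, and its fourth bond runs to N1. N1 is joined to C5 by a double bond and holds a methylene carbon, whose other neighbour is the carbonyl carbon of a methyl ester group. C5 carries two methyl groups. Going to the right, H4-C5 forms as a new bond, B4-H4 breaks, and C5-N1 drops to a single bond. The molecule on the right is drawn with no formal charges. B4 is three-coordinate in it, with two hydrogens and N1 as its neighbours. N1 has three single bonds, to B4, to C5 and to the methylene carbon. C5 is four-coordinate, its neighbours being H4, N1 and the two methyl groups. All energies are electronic energies in the gas phase; the two levels differ in how the energy is computed, not in the structures: the geometries are those of B3LYP-D3(BJ)/def2-SVP; reaction energies are differences between the reactant and the product, each at its lowest located minimum. At B3LYP-D3(BJ)/def2-SVP this step's reaction energy is -23.8 kcal/mol; at B3LYP-D3(BJ)/def2-TZVP it is -22.2 kcal/mol; that is a shift of +1.6 kcal/mol. Within the class, over 108 counted steps, the median shift is +1.3 kcal/mol and eight of ten fall between +0.9 kcal/mol and +1.6 kcal/mol; this step, one of those counted, lies at the upper end of that span. For a further step in this class, the reaction energy at B3LYP-D3(BJ)/def2-TZVP is estimated as the one at B3LYP-D3(BJ)/def2-SVP plus 1.3 kcal/mol, usually to within 0.4 kcal/mol (how far that span reaches from its median); what the margin covers is the shift's spread among the counted steps, not the error of either level. For this step the rule yields -23.8 kcal/mol plus 1.3 kcal/mol, that is -22.5 kcal/mol, where B3LYP-D3(BJ)/def2-TZVP gives -22.2 kcal/mol, 0.3 kcal/mol away, inside the margin; without the median shift the two values lie 1.6 kcal/mol apart.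

How often such an estimate holds was counted on some computed cases of the class; for further cases it may hold less often.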